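Start with what sits on the reacting atoms. In `CCC(=O)[N-:8][N+:7](C)=[CH2:2]` the positively charged N7 carries a methyl group and a plain methylene end, C2. Its other neighbour, N8, bears the negative charge and is acylated by a propanoyl group. The partner `Cl[C:1]#[CH:5]` is a terminal alkyne with chlorine on C1 and a hydrogen on C5. To reach `CCC(=O)[N:8]1[N:7](C)[CH2:2][C:1](Cl)=[CH:5]1`, C2-C1 forms and N8-C5 forms, so a ring closes. In the same step C2-N7 drops to a single bond, and the triple bond of the alkyne is drawn as a double bond in the product.

How high is the climb, and what comes back on the far side? The forecaster reasoned that the acyl group on N8 spreads the negative charge into the carbonyl, and it reasoned that this steadies the charged reactant. That should push the barrier up somewhat and should take a little off the energy released. The forecaster judged the chloroalkyne to be small and open to approach, so it expected no added cost from that side. It reasoned that trading one pi bond of the alkyne for two sigma bonds should release a great deal of energy.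

Before any figure, the convention: energies are given in electronic energy at ωB97M-V/def2-TZVP//B3LYP-D3(BJ)/def2-SVP in the gas phase, unless something else is named, and a barrier is counted from the separated molecules. For this ring closure the calculation gives a barrier of 12.8 kcal/mol in electronic energy above the separated molecules at ωB97M-V/def2-TZVP//B3LYP-D3(BJ)/def2-SVP in the gas phase. The blind forecast of 15.0 kcal/mol for the barrier in electronic energy above the separated molecules at ωB97M-V/def2-TZVP//B3LYP-D3(BJ)/def2-SVP in the gas phase came out 2.2 kcal/mol too high. On the product side stands a reaction energy in electronic energy between the separate, relaxed molecules of the two sides at ωB97M-V/def2-TZVP//B3LYP-D3(BJ)/def2-SVP in the gas phase that comes to -68.5 kcal/mol. As to that release of energy, the blind forecast of -50.0 kcal/mol for the reaction energy in electronic energy between the separate, relaxed molecules of the two sides at ωB97M-V/def2-TZVP//B3LYP-D3(BJ)/def2-SVP in the gas phase came out 18.5 kcal/mol too high.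

The same saddle point can be quoted with other figures. Across the levels, keeping the structures of the saddle point and of the minima on both sides as B3LYP-D3(BJ)/def2-SVP gave them, the barrier in electronic energy above the separated molecules in the gas phase is 8.1 kcal/mol at B3LYP-D3(BJ)/def2-SVP, 11.0 kcal/mol at B3LYP-D3(BJ)/def2-TZVP, 13.6 kcal/mol at M06-2X/def2-TZVP, 14.0 kcal/mol at ωB97X-D/def2-TZVP and 12.8 kcal/mol at ωB97M-V/def2-TZVP. Counted as a shift against the level of the geometry, in electronic energy in the gas phase, the change from B3LYP-D3(BJ)/def2-SVP to B3LYP-D3(BJ)/def2-TZVP//B3LYP-D3(BJ)/def2-SVP raises the barrier, counted from the separated molecules, by 2.9 kcal/mol. With another functional, in electronic energy in the gas phase, the change from B3LYP-D3(BJ)/def2-SVP to M06-2X/def2-TZVP//B3LYP-D3(BJ)/def2-SVP raises the barrier, counted from the separated molecules, by 5.5 kcal/mol. For the third of these, in electronic energy in the gas phase, the change from B3LYP-D3(BJ)/def2-SVP to ωB97X-D/def2-TZVP//B3LYP-D3(BJ)/def2-SVP raises the barrier, counted from the separated molecules, by 5.9 kcal/mol.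

Then the surroundings, beginning with toluene: going from the gas phase to a conductor-like polarizable continuum model of toluene at B3LYP-D3(BJ)/def2-SVP, in electronic energy, raises the barrier, counted from the separated molecules, by 1.2 kcal/mol. With the other model of that solvent, going from the gas phase to the SMD (solvation model based on density) continuum model of toluene at B3LYP-D3(BJ)/def2-SVP, in electronic energy, moves the barrier, counted from the separated molecules, by 0.0 kcal/mol, which counts as about the same. Acetonitrile comes next, where going from the gas phase to a conductor-like polarizable continuum model of acetonitrile at B3LYP-D3(BJ)/def2-SVP, in electronic energy, raises the barrier, counted from the separated molecules, by 2.1 kcal/mol. Finally, going from the gas phase to the SMD (solvation model based on density) continuum model of acetonitrile at B3LYP-D3(BJ)/def2-SVP, in electronic energy, moves the barrier, counted from the separated molecules, by 0.7 kcal/mol, which counts as about the same.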